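Start with what the drawings show. The diene `[CH2:9]=[CH:2][C:1](=[CH2:6])Br` is a chain of four carbons: the methylene end C6, then C1, then C2, then the methylene end C9. The bromine stands on C1, an inner carbon, and C6 is its direct neighbour. C2 carries a hydrogen and links on to C9. The aldehyde `[O:8]=[CH:4]C1CC1` has a cyclopropyl group on its carbonyl carbon C4, and O8 is the other end of the carbonyl group.

The two ends of the diene have to meet the two ends of the carbonyl group, and a six-membered ring closes. That can happen in two ways. On the meta paths C6-C4 and C9-O8 form, giving `Br[C:1]1=[CH:2][CH2:9][O:8][C@@H:4](C2CC2)[CH2:6]1`. On the para paths C9-C4 and C6-O8 form, giving `Br[C:1]1=[CH:2][CH2:9][C@H:4](C2CC2)[O:8][CH2:6]1`. Either way C1-C2 rises to a double bond, and C1-C6, C2-C9 and C4-O8 drop to single bonds. Each of these two bond patterns comes as an endo path and an exo path, four paths in all, and within a pair the bonds are the same and only the names endo and exo tell them apart.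

The forecaster reasoned that C4 would be the electrophilic end of the aldehyde. It argued that the bromine on C1 would push lone-pair density toward C6. The regiochemistry should then hang on which diene end is the more nucleophilic, and the forecaster expected that C6 would be that end. The meta pair should therefore lie below the para pair. Within the meta pair an endo cyclopropyl group was expected to come close to the large bromine, and the exo arrangement should avoid that contact. Exo meta should therefore have the lowest barrier, with endo meta next. On the para side the forecaster reasoned that the carbon-carbon bond would form at C9 away from the bromine. An endo cyclopropyl group there should gain some contact with the diene. Endo para should therefore come third, and exo para should have the highest barrier of all.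

Unless something else is named, an energy here is an electronic energy at ωB97M-V/def2-TZVP on geometries from B3LYP-D3(BJ)/def2-SVP in the gas phase, and a barrier is counted from the separated molecules. The blind forecast that the barriers would rise in the order the exo meta path, the endo meta path, the endo para path and the exo para path does not hold: in rising order of the barrier in electronic energy above the separated molecules at ωB97M-V/def2-TZVP//B3LYP-D3(BJ)/def2-SVP in the gas phase: the endo meta path, 27.2 kcal/mol; the exo meta path, 28.7 kcal/mol, and the endo para path, 29.3 kcal/mol, about the same; the exo para path, 30.8 kcal/mol.

Back to the structures, one path at a time. In all four the reacting atoms form a ring of six atoms. The endo meta path reaches a saddle point with lengths of 2.05 Å for C6-C4 and 2.00 Å for C9-O8 at the transition state of the endo meta path. Its exo partner shows lengths of 2.07 Å for C6-C4 and 2.00 Å for C9-O8 at the transition state of the exo meta path. Moving to the para side, the endo structure has lengths of 2.06 Å for C9-C4 and 1.97 Å for C6-O8 at the transition state of the endo para path. The exo structure there has lengths of 2.10 Å for C9-C4 and 1.97 Å for C6-O8 at the transition state of the exo para path.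

How far have the bonds come? By bond order is meant the Wiberg bond order in the IAO basis, by charge the IAO charge, at B3LYP-D3(BJ)/def2-SVP. The transition state is central in all four paths. Bond by bond, at the transition state of the exo para path, C9-C4 and C6-O8 are about equally far along.

The charges can be set side by side for the two endo structures. The endo meta structure carries a charge of -0.30 e on C6 at the transition state of the endo meta path and a charge of -0.12 e on C9. Its aldehyde atoms have a charge of 0.18 e on C4 and a charge of -0.44 e on O8. The endo para structure carries a charge of -0.29 e on C9 at the transition state of the endo para path and a charge of -0.13 e on C6. Its aldehyde atoms have a charge of 0.17 e on C4 and a charge of -0.43 e on O8.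

Now the pair that shares its bonds. For the two paths that form C6-C4 and C9-O8, the barrier in electronic energy above the separated molecules at ωB97M-V/def2-TZVP//B3LYP-D3(BJ)/def2-SVP in the gas phase of the exo meta path lies 1.5 kcal/mol above that of the endo meta path. The endo meta path is favoured over the exo meta path, of the paths computed. Across the two bond patterns, the barrier in electronic energy above the separated molecules at ωB97M-V/def2-TZVP//B3LYP-D3(BJ)/def2-SVP in the gas phase of the endo para path lies 2.1 kcal/mol above that of the endo meta path. The four barriers cover a range of 3.6 kcal/mol between the lowest and the highest value of the barrier in electronic energy above the separated molecules at ωB97M-V/def2-TZVP//B3LYP-D3(BJ)/def2-SVP in the gas phase in the series.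

Next come the products. In rising order of the reaction energy in electronic energy between the separate, relaxed molecules of the two sides at ωB97M-V/def2-TZVP//B3LYP-D3(BJ)/def2-SVP in the gas phase: the endo meta path, -25.8 kcal/mol, and the exo meta path, -25.8 kcal/mol, and the endo para path, -25.5 kcal/mol, and the exo para path, -25.5 kcal/mol, about the same.

The final look goes to the barriers from the geometry calculation itself. The endo meta path has a 22.3 kcal/mol barrier in electronic energy above the separated molecules at B3LYP-D3(BJ)/def2-SVP in the gas phase on the endo meta path. The exo meta path has a 23.9 kcal/mol barrier in electronic energy above the separated molecules at B3LYP-D3(BJ)/def2-SVP in the gas phase on the exo meta path.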